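We stand at the reactant end of the path, with one molecule on the board and every bond still as drawn. Here is the reaction: `c1ccc(CC[S@H+:4][SiH2-:9])cc1>>c1ccc(CC[S:4][SiH3:9])cc1`. The step drawn here, read from left to right, is a shift of a hydrogen from sulfur to silicon in the Lewis adduct of a silylene with a single thiol molecule, the second half of the insertion into the S-H bond, computed in the gas phase.

Let us read the left-hand side slowly. S4 carries three neighbours: the two-carbon chain that runs out to a benzene ring, the silicon Si9, and the hydrogen H4. Si9 has two unnamed hydrogens of its own, and S4 is its one other neighbour. Now the formal charges: plus on S4, minus on Si9, and the molecule as a whole is neutral. We turn to the right-hand side of the arrow. Both formal charges are gone. S4 has two neighbours, the chain and Si9, and Si9 carries three hydrogens, one of them the former H4. So one bond must form, Si9-H4, and one must break, S4-H4. S4 and Si9 are joined by a single line on both sides of the drawing, and the chain and the ring are drawn alike on both sides. H4 is the one atom that changes its partner, and it travels between two atoms that are neighbours all along.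

We write two conventions on the board before we walk the path. Unless something else is named, barriers are counted from the minimum at the reactant end of the path and given in electronic energy, in the gas phase, at B3LYP-D3(BJ)/def2-SVP. Also, the bond orders are of Wiberg's kind, in the IAO basis.

Let us put a finger on Si9-H4 and S4-H4, the two bonds in question. 11% into the stretch of the path in which the bonds change, the electronic energy at B3LYP-D3(BJ)/def2-SVP in the gas phase stands at 8.9 kcal/mol above the minimum at the reactant end of the path; Si9-H4 is 2.18 Å long (bond order 0.09), S4-H4 is 1.37 Å long (0.87).

Where does the transition state lie for H4 on its way from S4 to Si9? The transition state is reached at 63% of the stretch of the path in which the bonds change. Is that position early or late for the shift of H4? Judged by how far the bond changes have come, the transition state is late. How high is the climb for H4 between S4 and Si9? For H4 passing from S4 to Si9, the calculation finds a barrier of 13.6 kcal/mol in electronic energy above the minimum at the reactant end of the path at B3LYP-D3(BJ)/def2-SVP in the gas phase. Right beside it, for the same H4, stands a barrier of 18.1 kcal/mol in electronic energy above the minimum at the reactant end of the path at ωB97M-V/def2-TZVP//B3LYP-D3(BJ)/def2-SVP in the gas phase.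

Now we return to Si9-H4 and S4-H4 once again, with our finger on the same two bonds. 75% into the stretch of the path in which the bonds change, the electronic energy at B3LYP-D3(BJ)/def2-SVP in the gas phase stands at 12.7 kcal/mol above the minimum at the reactant end of the path; Si9-H4 is 1.57 Å long (bond order 0.70), S4-H4 is 1.79 Å long (0.27). The path goes on beyond the point at 75% of that stretch: the energy there is still 59.0 kcal/mol above the minimum at the product end of the path. We close on a reaction energy that comes to -46.3 kcal/mol in electronic energy between the minima at the two ends of the path at B3LYP-D3(BJ)/def2-SVP in the gas phase.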